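Start with what sits on the reacting atoms, as drawn: `Clc1ccccc1[C:4]#[N+:8][S-:6].CS[CH:5]=[CH2:7]>>CS[C@H:5]1[C:4](c2ccccc2Cl)=[N:8][S:6][CH2:7]1`. As drawn, from left to right, this step is a 1,3-dipolar cycloaddition of a nitrile sulfide to an alkene.

The nitrile sulfide: C4 carries an ortho-chlorophenyl group and a triple bond to N8, N8 bears a formal plus charge, and S6, bonded to N8 alone, bears a formal minus charge. The alkene is methyl vinyl sulfide: C5 carries one hydrogen and a methylsulfanyl group, attached through that group's sulfur, and C7 is a methylene end with two hydrogens, double-bonded to C5. The product has one five-membered ring, made up of C4, C5, C7, S6 and N8. New on the product side are two bonds, C4-C5 and S6-C7. C5-C7 drops to a single bond, and C4-N8 is drawn as a double bond in the product. No bond is gone outright. N8 and S6 carry no formal charge there, and S6 now has two neighbours, N8 and C7. C5 ends up with four different neighbours, a hydrogen, the methylsulfanyl sulfur, C4 and C7, and it is drawn as a stereocentre with one configuration.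

The geometries come from B3LYP-D3(BJ)/def2-SVP and stay the same at both levels; the energies are electronic, in the gas phase; by reaction energy is meant the difference between the separate, relaxed molecules of the two sides. This step's reaction energy is -42.4 kcal/mol at B3LYP-D3(BJ)/def2-SVP and -49.4 kcal/mol at ωB97M-V/def2-TZVP; the shift is -7.0 kcal/mol. Over 792 counted steps of this class, the median shift is -7.6 kcal/mol and eight of ten fall between -9.4 kcal/mol and -6.3 kcal/mol; this step, one of those counted, lies inside that span. For a further step in this class, take 7.6 kcal/mol off the value at B3LYP-D3(BJ)/def2-SVP, and the result estimates its reaction energy at ωB97M-V/def2-TZVP; the margin is 1.8 kcal/mol, that span's farthest reach from its median; what the margin covers is the shift's spread among the counted steps, not the error of either level. For this step the rule yields -42.4 kcal/mol less 7.6 kcal/mol, that is -50.0 kcal/mol, against -49.4 kcal/mol at ωB97M-V/def2-TZVP; 0.6 kcal/mol apart, inside the margin.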